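`CN(C)C(=O)[C@@H:6]1[CH2:8][CH2:5][C:2]1=O`

C6-C8 breaks and C5-C2 breaks, C6-C2 rises to a double bond and C8-C5 rises to a double bond: that is the whole bond list for `CN(C)C(=O)[C@@H:6]1[CH2:8][CH2:5][C:2]1=O>>CN(C)C(=O)[CH:6]=[C:2]=O.[CH2:8]=[CH2:5]`, and a chemist can write it down from the drawing alone. No new connection appears between atoms that started apart, and no hydrogen moves.

The starting material, `CN(C)C(=O)[C@@H]1CCC1=O`, is a ketone whose carbonyl carbon sits in a four-membered ring of carbon atoms. Labelled, it is `CN(C)C(=O)[C@@H:6]1[CH2:8][CH2:5][C:2]1=O`. Going round the ring, C2 is the carbonyl carbon and carries the ketone oxygen, and its two ring neighbours are C5 and C6. C5 is a methylene carbon, bonded to C8, which is also a methylene carbon, and C8 is bonded to C6. C6 carries one hydrogen and the dimethylamide group, attached through the amide carbonyl carbon, and it is drawn as a stereocentre. The dimethylamide group therefore sits directly on a reacting atom, with the ketone carbonyl right beside it in the ring. C5 and C8 carry hydrogens and no substituent.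

Cutting the ring across two opposite sides gives two molecules and leaves no ring. One is `CN(C)C(=O)C=C=O`, a ketene, labelled `CN(C)C(=O)[CH:6]=[C:2]=O`. C2 keeps the oxygen and now stands between that oxygen and C6 in a chain of two double bonds. C6 keeps its hydrogen and the dimethylamide group, and the amide nitrogen comes through with both its methyl groups. C6 is no stereocentre in this product, so the configuration drawn in the starting material is gone. The other molecule is `[CH2:8]=[CH2:5]`, ethylene, made of C8 and C5 with their hydrogens.

This reaction's class has a card, which rests on 32 reactions of our own computing; each is, as drawn, a [2+2] cycloreversion of a cyclobutanone to a ketene and an alkene, and has a path that joins its two ends; all of them start from a 2-substituted cyclobutanone or a 3-substituted cyclobutanone. At ωB97M-V/def2-TZVP//B3LYP-D3(BJ)/def2-SVP in the gas phase, all energies are electronic; a barrier counts from the minimum at the reactant end of the path. From 49.3 kcal/mol to 58.6 kcal/mol run the middle eight tenths of the card's barriers; the median of all is 55.2 kcal/mol. As an estimate for a member left out, the median of the others has a mean absolute error of 3.6 kcal/mol; for 41% of the members it lies within two kcal/mol. The card's estimate for this reaction, made without it, comes to 55.1 kcal/mol. Computed for this reaction itself, the barrier is 56.3 kcal/mol. This barrier lies inside the span in which eight of ten of the card's barriers lie. The estimate is 1.2 kcal/mol too low; this miss is smaller than the card's mean error, 3.6 kcal/mol. At the saddle point, C6-C8 measures 2.46 Å to 2.65 Å in eight of ten of the card's reactions, 2.58 Å by the card's estimate and 2.52 Å in the calculation; C5-C2 measures 1.68 Å to 1.81 Å in eight of ten of the card's reactions, 1.73 Å by the card's estimate and 1.66 Å in the calculation. By how far its bonds have changed, this is a central transition state.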